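On one side of the step stands the nitrile imine `C[N-:8][N+:7]#[C:5]C(F)(F)F`, in which a trifluoromethyl group is attached to C5 and a methyl group to N8, with N7 between N8 and C5. Beside it stands the aldehyde `C[C@@H](C(F)(F)F)[CH:1]=[O:9]`, whose carbonyl carbon C1 bears one hydrogen and a neighbouring carbon; that neighbour carries a methyl group, a trifluoromethyl group and a hydrogen, and is a stereocentre drawn with a defined configuration. The other side of the step is the single ring compound `C[C@@H](C(F)(F)F)[C@@H:1]1[N:8](C)[N:7]=[C:5](C(F)(F)F)[O:9]1`. As drawn, from left to right, this step is a 1,3-dipolar cycloaddition of a nitrile imine to a carbonyl group.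

In the nitrile imine, N7 carries the formal positive charge and N8 the formal negative charge, while a triple bond joins C5 to N7. In the aldehyde, a double bond joins C1 to O9. Two bonds are new on the product side: C5-O9, from the carbon bearing the trifluoromethyl group to the carbonyl oxygen, and N8-C1, from the nitrogen bearing the methyl group to the carbonyl carbon. C5-N7 drops to a double bond, and O9-C1 drops to a single bond. The atoms C1, N8, N7, C5 and O9 make up a five-membered ring, and the formal charges of the nitrile imine are gone from the neutral product. C1, now bonded to both O9 and N8, is a second stereocentre, also drawn with a defined configuration.

Both levels are run on one set of geometries, from B3LYP-D3(BJ)/def2-SVP; the energies are electronic, in the gas phase; by reaction energy is meant the difference between the separate, relaxed molecules of the two sides. This step's reaction energy reads -53.9 kcal/mol at B3LYP-D3(BJ)/def2-SVP and -59.1 kcal/mol at ωB97M-V/def2-TZVP; the shift is -5.2 kcal/mol. For this class (67 counted steps), the same change of level shifts the reaction energy by -5.9 kcal/mol in the median, by -7.6 kcal/mol to -4.9 kcal/mol in eight of ten; this step, one of those counted, lies inside that span. For a further step in this class, take 5.9 kcal/mol off the value at B3LYP-D3(BJ)/def2-SVP, and the result estimates its reaction energy at ωB97M-V/def2-TZVP, allowing 1.7 kcal/mol, as far as that span reaches from the median; it is the shift's spread that the margin measures: how near either level comes to the true value is another matter. This step by the rule: -53.9 kcal/mol less 5.9 kcal/mol comes to -59.8 kcal/mol, where ωB97M-V/def2-TZVP gives -59.1 kcal/mol; 0.7 kcal/mol apart, inside the margin.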